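Faced with `CC(=O)c1cc[n:9]cc1.CCC[CH2:7][Br:2]>>CCC[CH2:7][n+:9]1ccc(C(C)=O)cc1.[Br-:2]`, the forecaster thought first of a nitrogen attacking a carbon. The step drawn here, read from left to right, is a Menshutkin-type alkylation of an azine or azole at nitrogen by an alkyl halide. Partner A is `CC(=O)c1cc[n:9]cc1`, which bears N9, and partner B is `CCC[CH2:7][Br:2]`, which bears Br2 and C7.

I read the drawings before anything else. The ring of partner A has six atoms, one of them nitrogen. An acetyl group stands opposite that nitrogen. Partner B is an unbranched chain of four carbons with bromine at one end. C7 is the methylene end of that chain, bonded to bromine. N9-C7 forms. C7-Br2 breaks. The nitrogen ends up with a formal positive charge, and bromine leaves as bromide. The acetyl group and the rest of the chain come through the drawing untouched.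

Now I follow the forecaster's reasoning. The forecaster reasoned that charge would separate along the path. A polar continuum should stabilise the saddle point relative to the neutral reactants. The forecaster argued that the acetyl group would draw density away from the nitrogen lone pair. That should raise the barrier. The forecaster judged that the unbranched primary carbon would leave the backside approach open. The forecaster reasoned that the chain would give only a mild inductive donation. The forecaster thought that bromide would be a good leaving group. The carbon-bromine bond should then need no great stretch before nitrogen engages. The forecaster assumed that the nitrogen-carbon bond would still be clearly stretched at the saddle point. The forecaster expected the deactivated nucleophile to pull the structure slightly toward the product. The forecaster concluded that the transition state would be central.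

Now I open the calculation. I commit to an order: geometry, then charges, then energy. The path runs in one stage.

I take the bond that breaks. Partner B enters with a C7-Br2 distance of 2.00 Å at the reactant end of the path. The optimised saddle point has a C7-Br2 distance of 2.49 Å at the transition state. The forecast of 2.48 Å for C7-Br2 came out 0.01 Å too short, which counts as a hit.

Now the bond that forms. The saddle point has an N9-C7 distance of 2.24 Å. The forecast of 2.10 Å for N9-C7 came out 0.14 Å too short, which counts as a hit. The product holds an N9-C7 distance of 1.49 Å at the product end of the path.

A length is one measure. I want the bond orders too. Charges are IAO charges and bond orders are Wiberg bond orders in the IAO basis, at B3LYP-D3(BJ)/ma-def2-SVP (with p functions on hydrogen). The saddle point carries an N9-C7 bond order of 0.27 at the transition state and a C7-Br2 bond order of 0.49. How far has each bond come? N9-C7 stands at 29% of its change in bond order. C7-Br2 stands at 49% of its change in bond order. The two forming and breaking bonds have made 39% of their change in bond order on average. The blind forecast that the transition state would be central does not hold: the saddle point is early.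

Now the atoms, one at a time. At the nitrogen I read -0.31 e on N9 at the reactant end of the path, then -0.19 e on N9 at the transition state. At the attacked carbon I read -0.23 e on C7 at the reactant end of the path, then -0.07 e on C7 at the transition state. At the bromine I read -0.16 e on Br2 at the reactant end of the path, then -0.62 e on Br2 at the transition state.

Now energy. Unless something else is named, barriers are counted from the separated molecules and given in electronic energy with zero-point energy, in a conductor-like polarizable continuum model of acetonitrile, at ωB97X-D/def2-TZVP//B3LYP-D3(BJ)/ma-def2-SVP (with p functions on hydrogen); the geometries were optimised in that medium too. The step as drawn comes with a -16.4 kcal/mol reaction energy at ωB97X-D/def2-TZVP//B3LYP-D3(BJ)/ma-def2-SVP (with p functions on hydrogen) in a conductor-like polarizable continuum model of acetonitrile, in electronic energy with zero-point energy, between the separate, relaxed molecules of the two sides.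

I split the climb at the saddle point into its parts. The 0.2 kcal/mol of electronic energy to distort partner A, the 19.2 kcal/mol of electronic energy to distort partner B and the electronic interaction energy of -8.4 kcal/mol between them add up to the barrier of 11.0 kcal/mol in electronic energy above the separated molecules at B3LYP-D3(BJ)/ma-def2-SVP (with p functions on hydrogen) in a conductor-like polarizable continuum model of acetonitrile. The electronic distortion energy of partner A at B3LYP-D3(BJ)/ma-def2-SVP (with p functions on hydrogen) in a conductor-like polarizable continuum model of acetonitrile, 0.2 kcal/mol, is smaller than that of partner B, 19.2 kcal/mol.

I compare three media next. The barrier, counted from the separated molecules, falls by 6.7 kcal/mol on the way from the gas phase into a conductor-like polarizable continuum model of dichloromethane, at B3LYP-D3(BJ)/ma-def2-SVP (with p functions on hydrogen), both on the geometries optimised in a conductor-like polarizable continuum model of acetonitrile, in electronic energy. The barrier, counted from the separated molecules, falls by 7.6 kcal/mol on the way from the gas phase into a conductor-like polarizable continuum model of acetonitrile, at B3LYP-D3(BJ)/ma-def2-SVP (with p functions on hydrogen), both on the geometries optimised in a conductor-like polarizable continuum model of acetonitrile, in electronic energy. The barrier, counted from the separated molecules, falls by 7.8 kcal/mol on the way from the gas phase into a conductor-like polarizable continuum model of water, at B3LYP-D3(BJ)/ma-def2-SVP (with p functions on hydrogen), both on the geometries optimised in a conductor-like polarizable continuum model of acetonitrile, in electronic energy.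

Finally, the height of the climb. Level after level on the same structures (the saddle point and the minima on both sides, from B3LYP-D3(BJ)/ma-def2-SVP (with p functions on hydrogen)), the barrier in electronic energy with zero-point energy above the separated molecules in a conductor-like polarizable continuum model of acetonitrile reads 11.3 kcal/mol at B3LYP-D3(BJ)/ma-def2-SVP (with p functions on hydrogen), 17.6 kcal/mol at M06-2X/def2-TZVP, 15.4 kcal/mol at PBE0-D3(BJ)/def2-TZVP, 16.7 kcal/mol at ωB97M-V/def2-TZVP and 17.1 kcal/mol at ωB97X-D/def2-TZVP. The blind forecast of 24.0 kcal/mol for the barrier in electronic energy with zero-point energy above the separated molecules at ωB97X-D/def2-TZVP//B3LYP-D3(BJ)/ma-def2-SVP (with p functions on hydrogen) in a conductor-like polarizable continuum model of acetonitrile came out 6.9 kcal/mol too high.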